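`C[C-:3]([N+:6](c1ccoc1)=[CH2:8])/[CH:5]=[C:10](/C)[CH3:2]`

A: H2-C8 has to form and H2-C2 has to break in `C[C-:3]([N+:6](c1ccoc1)=[CH2:8])/[CH:5]=[C:10](/C)[CH3:2]>>C/[C:3]([N:6](c1ccoc1)[CH3:8])=[CH:5]/[C:10](C)=[CH2:2]`.

B: What else changes in the drawing?

A: C2-C10 rises to a double bond, and C5-C3 rises to a double bond. C10-C5 drops to a single bond, and N6-C8 drops to a single bond. The formal charges on N6 and C3 are gone in the product, and the methyl carbon C2 ends as a methylene end of the diene.

B: And the name of the step?

A: The step drawn here, read from left to right, is a [1,6] shift of hydrogen from a methyl group, cis to the dipole on the far carbon of the vinyl group, to the methylene end of a vinyl azomethine ylide, giving an N-methyl-1-aminodiene.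

B: How high is the climb for H2? And which number is meant by the barrier, when the same saddle point can be quoted in several ways? Does it move with the kind of energy, and where does the count start?

A: The setting, unless another is named: electronic energy, ωB97M-V/def2-TZVP//B3LYP-D3(BJ)/def2-SVP, the gas phase, with a barrier measured from the reactant at its lowest located minimum. There the saddle point carries a barrier of 7.8 kcal/mol at ωB97M-V/def2-TZVP//B3LYP-D3(BJ)/def2-SVP in the gas phase, in electronic energy, above the reactant at its lowest located minimum.

B: Add the zero-point energy. Where does the saddle point stand then?

A: The saddle point then has a barrier of 5.8 kcal/mol at ωB97M-V/def2-TZVP//B3LYP-D3(BJ)/def2-SVP in the gas phase, in electronic energy with zero-point energy, above the reactant at its lowest located minimum.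

B: And in enthalpy?

A: The count in enthalpy comes to a barrier of 5.3 kcal/mol at ωB97M-V/def2-TZVP//B3LYP-D3(BJ)/def2-SVP in the gas phase, in enthalpy, above the reactant at its lowest located minimum.

B: Now free energy, with harmonic modes.

A: This count stands at a barrier of 5.8 kcal/mol at ωB97M-V/def2-TZVP//B3LYP-D3(BJ)/def2-SVP in the gas phase, in free energy (harmonic, 1 atm), above the reactant at its lowest located minimum.

B: And with the low modes after Grimme?

A: Here the saddle point has a barrier of 5.9 kcal/mol at ωB97M-V/def2-TZVP//B3LYP-D3(BJ)/def2-SVP in the gas phase, in free energy (low modes after Grimme, 1 atm), above the reactant at its lowest located minimum.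

B: What is the standard state, and where does it put these two counts?

A: For a dissolved species, the standard state is the fixed reference concentration at which its free energy is quoted. Moved to that state, the harmonic count stands at a barrier of 5.8 kcal/mol at ωB97M-V/def2-TZVP//B3LYP-D3(BJ)/def2-SVP in the gas phase, in free energy (harmonic, 1 M), above the reactant at its lowest located minimum. The count with the Grimme treatment stands at a barrier of 5.9 kcal/mol at ωB97M-V/def2-TZVP//B3LYP-D3(BJ)/def2-SVP in the gas phase, in free energy (low modes after Grimme, 1 M), above the reactant at its lowest located minimum.

B: Is there another place to start the count?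

A: The minimum at the reactant end of the path is a starting point of its own. Counted from there, the step has a barrier of 4.2 kcal/mol at ωB97M-V/def2-TZVP//B3LYP-D3(BJ)/def2-SVP in the gas phase, in electronic energy, above the minimum at the reactant end of the path.

B: Where does the step lead?

A: The step has a -27.3 kcal/mol reaction energy at B3LYP-D3(BJ)/def2-SVP in the gas phase, in electronic energy, between the minima at the two ends of the path. The calculation reaches a -32.3 kcal/mol reaction energy at ωB97M-V/def2-TZVP//B3LYP-D3(BJ)/def2-SVP in the gas phase, in electronic energy, between the minima at the two ends of the path.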